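`CC[B:1](CC)[CH2:8]/[CH:7]=[CH:6]/Cl>>CC[B:1](CC)[C@H:6](Cl)[CH:7]=[CH2:8]`

`CC[B:1](CC)[CH2:8]/[CH:7]=[CH:6]/F>>CC[B:1](CC)[C@@H:6](F)[CH:7]=[CH2:8]`

Each of the two reactions drawn here, read from left to right, is a 1,3-borotropic shift of an allylboron compound.

Same in both reactions: B1 keeps its two ethyl groups, and its third substituent is a three-carbon chain. Each reactant, in the chloro member and the fluoro member alike, is a diethylborane with that chain tied to B1 through the methylene carbon C8; C7 and C6 are the two alkene carbons. The bond changes are shared too: B1-C6 forms, B1-C8 breaks, C8-C7 rises to a double bond and C7-C6 drops to a single bond. The one group that differs stands on C6: chlorine in the chloro member, fluorine in the fluoro member. C6 is itself a reacting atom, the one that gains the bond to B1. Each product has B1 on C6, and C6 there carries the halogen, one hydrogen and a vinyl group built from C7 and C8.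

For either member a barrier is the height above the reactant at its lowest located minimum; the level and the medium stay the same throughout: B3LYP-D3(BJ)/def2-SVP, in the gas phase; gaps of 1.0 kcal/mol or less are left uncalled; the geometries come from B3LYP-D3(BJ)/def2-SVP for both kinds of energy, the harmonic frequencies from the same level; a zero-point-corrected energy holds the electronic energy and the zero-point energy of the harmonic vibrations.

For the chloro member the barrier in electronic energy is 15.1 kcal/mol, for the fluoro member it is 16.5 kcal/mol: the two lie 1.4 kcal/mol apart, and the chloro member has the lower barrier.

In the zero-point-corrected energy, the chloro member has a barrier of 16.5 kcal/mol and the fluoro member one of 17.8 kcal/mol, a gap of 1.3 kcal/mol with the chloro member as the lower.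

The barriers move by +1.4 kcal/mol for the chloro member and by +1.3 kcal/mol for the fluoro member between electronic energy and the zero-point-corrected energy; the fluoro member's barrier less the chloro member's makes a gap of +1.4 kcal/mol before the change and of +1.3 kcal/mol after, a move of 0.1 kcal/mol.

Among 90 counted pairs that 91 reactions of the class form, 0.7 kcal/mol is the median size of a barrier's move and 0.2 kcal/mol that of a gap's; eight of ten gaps move by 0.4 kcal/mol or less; among the 56 pairs with a called gap in electronic energy the order is the same in the zero-point-corrected energy for 54, the other way round for none and too close to call for 2; this pair is among those counted.

With a further pair of the class in view, carry the gap over from electronic energy to the zero-point-corrected energy unchanged and allow 0.4 kcal/mol, which covers eight cases of ten; a barrier by itself moves by 0.7 kcal/mol in the median, at least twice as far as a gap (0.2 kcal/mol); none of these numbers says how accurate the harmonic treatment is.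

Here the gap moves by 0.1 kcal/mol and so lies within the 0.4 kcal/mol that eight of ten keep; the pair's order holds: the chloro member has the lower barrier in electronic energy and in the zero-point-corrected energy.

How often such an estimate holds was counted on some computed cases of the class; for further cases it may hold less often.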